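`C[C@@H:5]1[CH:1]=[C:4](Br)[CH2:8][N:3]=[N:9]1`

A bromine on C4, a methyl group on C5 and a methylene at C8 are what I see on or next to the reacting atoms in this drawing: `C[C@@H:5]1[CH:1]=[C:4](Br)[CH2:8][N:3]=[N:9]1>>C/[CH:5]=[CH:1]/[C:4](Br)=[CH2:8].[N:3]#[N:9]`.

The step drawn here, read from left to right, is a retro-Diels-Alder loss of dinitrogen from a 3,6-dihydropyridazine to a diene.

On the left stands one six-membered ring of C5, C1, C4, C8, N3 and N9, with a carbon-carbon double bond between C1 and C4 and a nitrogen-nitrogen double bond between N3 and N9. C5 is a stereocentre and carries one hydrogen beside its methyl group; C1 carries one hydrogen and C8 two. On the right stand two molecules: an open five-carbon chain with two double bonds, and dinitrogen. C5-N9 breaks and C8-N3 breaks, which opens the ring and sets N3 and N9 free as one molecule. C5-C1 rises to a double bond, C4-C8 rises to a double bond, C1-C4 drops to a single bond, and N3-N9 rises to a triple bond. The double bond between C5 and C1 is drawn trans, and the stereocentre at C5 is gone.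

One set of geometries, optimised at B3LYP-D3(BJ)/def2-SVP, serves both levels; a reaction energy is the difference between the separate, relaxed molecules of the two sides; the comparison is of electronic energies in the gas phase. This step's reaction energy reads -32.9 kcal/mol at B3LYP-D3(BJ)/def2-SVP and -38.9 kcal/mol at B3LYP-D3(BJ)/def2-TZVP: a shift of -6.0 kcal/mol. Over 345 counted steps of this class, shifts run from -6.6 kcal/mol to -5.5 kcal/mol in eight cases of ten, with a median of -6.1 kcal/mol; among those counted, this step lies inside that span. With a further step of this class in hand, the reaction energy at B3LYP-D3(BJ)/def2-TZVP is estimated as the one at B3LYP-D3(BJ)/def2-SVP less 6.1 kcal/mol, usually to within 0.6 kcal/mol, as far as that span reaches from the median; the margin tells how well the one level can stand in for the other in this class, not how accurate either is. For this step the rule yields -32.9 kcal/mol less 6.1 kcal/mol, that is -39.0 kcal/mol; the calculation at B3LYP-D3(BJ)/def2-TZVP has -38.9 kcal/mol, 0.1 kcal/mol away, inside the margin.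

How often such an estimate holds was counted on some computed cases of the class; for further cases it may hold less often.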